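Good, look at this step with me: `FC(F)(F)[C:5]([CH2:2][CH2:9][CH:6]=[CH2:3])=[CH2:1]>>FC(F)(F)[C:5](=[CH2:2])[CH2:1][CH2:3][CH:6]=[CH2:9]`. What sits on the reacting atoms? On C5 you find the trifluoromethyl group, and it is the one substituent on the six reacting carbons. C1, C2, C3 and C9 are plain methylene carbons, and C6 carries one hydrogen. Note where the group stands: C5 is the middle atom of the three-carbon unit C1, C5, C2. C6 is the middle atom of the other three-carbon unit, C3, C6, C9, and it bears that hydrogen alone.

So what is the molecule? Take the left side, `C=CCCC(=C)C(F)(F)F`, and walk along it. C1 is double-bonded to C5, C5 is joined to C2, C2 to C9, C9 to C6, and C6 is double-bonded to C3. You have an open chain of six carbons with a double bond at each end, and the trifluoromethyl group stands on the second carbon of that chain. Now the right side, `C=CCCC(=C)C(F)(F)F`. Read without labels, it is the same compound, and the labels alone tell you which carbons have changed roles.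

The step drawn here, read from left to right, is a Cope rearrangement.

Which bonds change? C3-C1 forms, joining the two methylene ends of the chain. C9-C2 breaks, and that is the central bond of the chain. C6-C9 rises to a double bond, and so does C2-C5. C3-C6 drops to a single bond, and so does C5-C1. One bond forms, one breaks, and the two double bonds move along the carbon skeleton.

Where does the trifluoromethyl group end up? It stays on C5, but C5 is now double-bonded to C2 and singly bonded to C1. The new chain runs C2, C5, C1, C3, C6, C9, and once more the group stands on its second carbon.

How many atoms take part? Six: C1, C5, C2, C9, C6 and C3. At the saddle point they form a ring of six atoms, and its shape is a boat. The path was followed from that saddle point down to both ends. How far along that path does the saddle point lie?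

How far a bond has come means the share that it has made of its change in Wiberg bond order between the path's two ends; energies are electronic, at B3LYP-D3(BJ)/def2-SVP, in the gas phase, counted from the minimum at the reactant end of the path. 37.1 kcal/mol is the barrier, 0.0 kcal/mol the reaction energy. The saddle point has C3-C1 at 2.17 Å (bond order 0.43) and C9-C2 at 2.16 Å (bond order 0.43). At the saddle point the two forming and breaking bonds have come 50% of their way on the mean; its class, 509 steps computed alike, has a median of 49%, with eight of ten from 47% to 53%: this step lies inside that span. Up to a reaction energy of -2.0 kcal/mol, their median, these steps make up the half with the lower reaction energies, with saddle points at a median of 48%; the other half at 50%: in this class the bonds have come less far at the saddle points of the steps with the lower reaction energies; this step is of the half with the higher reaction energies. Its class beside two others computed alike, in the order of their median reaction energies; each gives that median and the median of how far the bonds have come at the saddle points: a Diels-Alder reaction with an alkyne as the dienophile, 78 steps: -54.9 kcal/mol, 29%; a transfer of two hydrogens from formic acid to an imine, drawn as one step, 37 steps: -17.3 kcal/mol, 50%; this step's class, 509 steps: -2.0 kcal/mol, 49%. Eight of ten or more of the steps of this step's class keep within 4 points of its median; allow for as much on a next step of the class; less far the lower that next step's reaction energy.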